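The bonds to be made and broken are read from the reaction as drawn, `C[C:8]#[N+:2][CH2-:5].C[C:3]#[C:7]C1CCC1>>C[C:8]1=[N:2][CH2:5][C:7](C2CCC2)=[C:3]1C`: C8-C3 and C5-C7 are new on the product side. As drawn, from left to right, this step is a 1,3-dipolar cycloaddition of a nitrile ylide to an alkyne. The dipole, `[CH2-:5][N+:2]#[C:8]C`, is a chain of three reacting atoms, C8, N2 and C5. C8 bears a methyl group and is joined to N2 by a triple bond; N2 carries the formal positive charge, and C5, a methylene end, carries the formal negative charge. Its partner, `C[C:3]#[C:7]C1CCC1`, is an internal alkyne whose triple bond C3-C7 has a methyl group on C3 and a cyclobutyl group on C7. The product, `C[C:8]1=[N:2][CH2:5][C:7](C2CCC2)=[C:3]1C`, is a neutral molecule with a five-membered ring of four carbons and one nitrogen. In that ring C8 is doubly bonded to N2, C5 is a methylene between N2 and C7, and C3, joined to C8, is doubly bonded to C7. No link between two atoms is gone: each of the two triple bonds stands as a double bond on the product side, and the formal charges are absent there. A reaction energy is the difference between the separate, relaxed molecules of the two sides; the comparison is of electronic energies in the gas phase; both levels are run on one set of geometries, from B3LYP-D3(BJ)/def2-SVP. For this step the calculation gives a reaction energy of -90.8 kcal/mol at B3LYP-D3(BJ)/def2-SVP and of -94.7 kcal/mol at ωB97M-V/def2-TZVP; that is a shift of -3.9 kcal/mol. In this class, with 296 steps counted, shifts run from -4.5 kcal/mol to -2.2 kcal/mol in eight cases of ten, with a median of -2.9 kcal/mol; this step, one of those counted, lies inside that span. Given a further step of the class, take 2.9 kcal/mol off the value at B3LYP-D3(BJ)/def2-SVP, and the result estimates that step's reaction energy at ωB97M-V/def2-TZVP, with a margin of 1.6 kcal/mol (how far that span reaches from its median); the margin tells how well the one level can stand in for the other in this class, not how accurate either is. This step by the rule: -90.8 kcal/mol less 2.9 kcal/mol comes to -93.7 kcal/mol; the value computed at ωB97M-V/def2-TZVP is -94.7 kcal/mol, a gap of 1.0 kcal/mol, inside the margin.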